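The bonds to be made in `[CH:9]#[N+:2][CH2-:1].FC(F)(F)[C:3]1=[CH:5]CCCC1>>FC(F)(F)[C@@:3]12CCCC[C@@H:5]1[CH:9]=[N:2][CH2:1]2` are C9-C5 and C1-C3, and no bond is drawn as breaking.

As drawn, from left to right, this step is a 1,3-dipolar cycloaddition of a nitrile ylide to an alkene.

What does the nitrile ylide bring to these bonds? In `[CH:9]#[N+:2][CH2-:1]` the two reacting atoms are the ends of a chain of three heavy atoms. C9 bears one hydrogen and is triply bonded to N2, which carries the positive charge. C1 is the other end, a methylene carbon with the negative charge, singly bonded to N2.

What does the alkene bring? In `FC(F)(F)[C:3]1=[CH:5]CCCC1` the double bond C3-C5 lies in a six-membered carbon ring. C3 bears the trifluoromethyl group and has no hydrogen, while C5 bears one hydrogen.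

What is new in the product? C9-C5 and C1-C3 close a five-membered ring of C1, N2, C9, C5 and C3, fused to the six-membered ring along C5-C3, which drops to a single bond. C3 now bears four carbon neighbours, the trifluoromethyl carbon among them, and C5 keeps its hydrogen. C9 is doubly bonded to N2, and the formal charges are gone.

The two barriers are taken from the separated molecules; one level serves throughout, B3LYP-D3(BJ)/def2-SVP in the gas phase, for geometries and harmonic frequencies too; in this class two molecules meet at the saddle point.

To the electronic barrier is added the change in zero-point energy, the energy that a molecule's vibrations keep even at absolute zero.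

In electronic energy the barrier is 5.5 kcal/mol, with zero-point energy 6.9 kcal/mol: this step's correction comes to +1.4 kcal/mol.

In the 250 steps counted for this class the median correction is +1.2 kcal/mol, four in five from +0.9 kcal/mol to +1.6 kcal/mol; this step's correction lies inside that range.

A margin of 0.4 kcal/mol around the electronic barrier plus 1.2 kcal/mol took in at least four in five of these steps: keep it for a further step.

Here: 5.5 kcal/mol plus 1.2 kcal/mol makes 6.7 kcal/mol, against 6.9 kcal/mol computed: 0.2 kcal/mol apart, inside the margin.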